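The forecaster could see the structures, the bonds that change, the level and the medium; every number of the calculation stayed hidden from it. Drawn out, the step is `[SH-:1].C[S@+:9](CC1CC1)[CH3:8]>>[SH:1][CH3:8].C[S:9]CC1CC1`.

As drawn, from left to right, this step is a bimolecular nucleophilic substitution at an onium salt by an anion.

Partner A is `[SH-:1]`, which bears S1, and partner B is `C[S+:9]([CH3:8])CC1CC1`, which bears C8 and S9. Reading the drawing: partner A carries a formal negative charge on S1, and partner B carries a formal positive charge on S9. S9 holds three carbon groups: the methyl carbon C8, a second methyl group and a cyclopropylmethyl group. The ring in partner B has three members and hangs on a methylene group. At C8, S1-C8 forms and C8-S9 breaks. The products are `CS` and `CSCC1CC1`, both neutral as drawn.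

Now the forecaster's reasoning, as far as I need it. The forecaster reasoned that anion and cation would cancel each other's charge on the way to two neutral products. It concluded that the step should run strongly downhill. The forecaster inferred that the transition state should therefore come early. It pictured S1-C8 as still long at that point. It expected C8-S9 to be stretched only modestly from a normal length. The forecaster judged that C8 should sit somewhat closer to S9 than to S1. For the barrier, the forecaster reasoned that a complex of two ions in this medium should be only weakly bound. It reasoned that S9 should make a strong leaving group, since its positive charge would be neutralized as the bond breaks. It expected C8 to be easy to reach as a methyl carbon. The forecaster argued that a bond to carbon would still have to be stretched on the way up, so some barrier should remain above the complex.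

Now the calculation, beginning with the orbitals of the two partners. Partner A has the HOMO of partner A at -5.4 eV at B3LYP-D3(BJ)/ma-def2-SVP (with p functions on hydrogen), and partner B has the LUMO of partner B at -0.3 eV at B3LYP-D3(BJ)/ma-def2-SVP (with p functions on hydrogen). The gap from the HOMO of partner A to the LUMO of partner B at B3LYP-D3(BJ)/ma-def2-SVP (with p functions on hydrogen), 5.1 eV, is smaller than the gap from the HOMO of partner B to the LUMO of partner A at B3LYP-D3(BJ)/ma-def2-SVP (with p functions on hydrogen), 8.9 eV.

Geometry comes next, and I want the bond that has to break as my reference. The calculation has C8-S9 at 1.81 Å at the reactant end of the path. The saddle point comes with a single imaginary frequency of 497i cm-1 and an angle S1-C8-S9 of 179° at the transition state. For the forming bond, the optimised structure has S1-C8 at 2.53 Å at the transition state. The forecast of 2.50 Å for S1-C8 is 0.03 Å shorter than the calculated value and counts as a hit. The bond to the leaving sulfur stands at C8-S9 at 2.29 Å. The forecast of 2.20 Å for C8-S9 is 0.09 Å shorter than the calculated value and counts as a hit. For scale, the path ends with S1-C8 at 1.83 Å at the product end of the path.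

Energies now. What follows is enthalpy at ωB97M-V/def2-TZVP on geometries from B3LYP-D3(BJ)/ma-def2-SVP (with p functions on hydrogen) in a conductor-like polarizable continuum model of acetonitrile, with each barrier counted from the complex of the two partners, wherever nothing else is named; the geometries were optimised in that medium too. For the step as a whole, the calculation arrives at a -16.0 kcal/mol reaction energy at ωB97M-V/def2-TZVP//B3LYP-D3(BJ)/ma-def2-SVP (with p functions on hydrogen) in a conductor-like polarizable continuum model of acetonitrile, in enthalpy, between the minima at the two ends of the path. How high is the climb from the complex to the saddle point? On the geometries optimised at B3LYP-D3(BJ)/ma-def2-SVP (with p functions on hydrogen), the saddle point's and those of the minima on both sides, the barrier in enthalpy above the complex of the two partners in a conductor-like polarizable continuum model of acetonitrile comes to 16.7 kcal/mol at B3LYP-D3(BJ)/ma-def2-SVP (with p functions on hydrogen), 16.7 kcal/mol at B3LYP-D3(BJ)/def2-TZVP, 21.0 kcal/mol at M06-2X/def2-TZVP, 19.4 kcal/mol at PBE0-D3(BJ)/def2-TZVP and 22.4 kcal/mol at ωB97M-V/def2-TZVP. The blind forecast of 13.0 kcal/mol for the barrier in enthalpy above the complex of the two partners at ωB97M-V/def2-TZVP//B3LYP-D3(BJ)/ma-def2-SVP (with p functions on hydrogen) in a conductor-like polarizable continuum model of acetonitrile lies 9.4 kcal/mol under the calculated value.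

What remains is the electronic picture at the saddle point, atom by atom and bond by bond. The charges are IAO charges and the bond orders are of Wiberg's kind, in the IAO basis, at B3LYP-D3(BJ)/ma-def2-SVP (with p functions on hydrogen). Sulfur S1 comes with a charge of -1.00 e on S1 at the reactant end of the path and a charge of -0.72 e on S1 at the transition state. The carbon in the middle, C8, has a charge of -0.49 e on C8 at the reactant end of the path and a charge of -0.34 e on C8 at the transition state. On S9 the two values are a charge of 0.72 e on S9 at the reactant end of the path and a charge of 0.35 e on S9 at the transition state. Between the partners the account is simple: partner A has given up 0.36 e of charge at the transition state, and partner B has taken up 0.36 e of charge at the transition state.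

On to the bonds themselves. The saddle point carries a bond order of 0.43 for S1-C8 at the transition state and a bond order of 0.51 for C8-S9. Measured against the ends of the path, S1-C8 has covered 42% of the way to its product bond order, and C8-S9 has covered 49% of the way to its product bond order. On average the two forming and breaking bonds stand at 46% of their change in bond order. The imaginary mode offers a second view of the same pair. S1-C8 makes up 49% of the stretching of the two forming and breaking bonds in the imaginary mode, and C8-S9 makes up 51% of the stretching of the two forming and breaking bonds in the imaginary mode. Where, then, does the saddle point stand along the path? The calculation assigns it a synchronicity of 0.92 at the transition state, and along the path the bonds change in one stage. The blind forecast that the transition state would be early does not hold: this is a central transition state.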